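Bonds to make and break, by label, in this drawing: `COC(=O)[C@]1(CO)C[C@H:5]2[N:7]=[N:3][C@:1]1(C)[N:4]=[N:6]2>>COC(=O)[C@]1(CO)C[CH:5]=[N:7][N:3]=[C:1]1C.[N:6]#[N:4]`. As drawn, from left to right, this step is a retro-Diels-Alder loss of dinitrogen from the bicyclic adduct of an azine and an alkene. Two bonds break, C1-N4 and N6-C5, and no bond forms between atoms that are unbonded on the left; what gets made here are multiple bonds between atoms already joined.

Left side, one molecule: `COC(=O)[C@]1(CO)C[C@H:5]2[N:7]=[N:3][C@:1]1(C)[N:4]=[N:6]2`, a bicyclic molecule with C1 and C5 as bridgeheads. Three two-atom bridges join them. One is N3 and N7, double-bonded to each other. One is N4 and N6, also double-bonded to each other. The third is a carbon-carbon bridge: a methylene carbon on C5 and, on C1, a ring carbon carrying the methyl ester group and the hydroxymethyl group. C1 also carries a methyl group, and C5 carries one hydrogen.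

Right side, two molecules. One is dinitrogen, `[N:6]#[N:4]`, made of N4 and N6: N4-N6 rises to a triple bond. The other is `COC(=O)[C@]1(CO)C[CH:5]=[N:7][N:3]=[C:1]1C`, a monocyclic molecule with a six-membered ring. In that molecule, C1-N3 rises to a double bond, C5-N7 rises to a double bond, and N7-N3 drops to a single bond. The ring's nitrogen stretch reads C1, N3, N7, C5, with a carbon-nitrogen double bond at each end and the nitrogen-nitrogen single bond in the middle. C1 and C5 are drawn as stereocentres on the left and as double-bonded carbons on the right.

One set of geometries, optimised at B3LYP-D3(BJ)/def2-SVP, serves both levels; a reaction energy is the difference between the separate, relaxed molecules of the two sides; electronic energies in the gas phase are used throughout. This step's reaction energy reads -40.3 kcal/mol at M06-2X/def2-TZVP and -37.9 kcal/mol at ωB97M-V/def2-TZVP; the shift is +2.4 kcal/mol. Within the class, over 538 counted steps, the shift has a median of +2.1 kcal/mol, eight of ten from +1.8 kcal/mol to +2.5 kcal/mol; among those counted, this step lies inside that span. With a further step of this class in hand, its reaction energy at M06-2X/def2-TZVP plus 2.1 kcal/mol stands for the one at ωB97M-V/def2-TZVP; 0.4 kcal/mol is the margin (how far that span reaches from its median); it is the shift's spread that the margin measures: how near either level comes to the true value is another matter. For this step the rule yields -40.3 kcal/mol plus 2.1 kcal/mol, that is -38.2 kcal/mol, where ωB97M-V/def2-TZVP gives -37.9 kcal/mol, 0.3 kcal/mol away, inside the margin.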